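The forecaster thought at once of a ring of four. I take that thought and retell it before I look at any number.

My own reading of the structures comes alongside. The reactants are `C[CH:2](C)[C:6](=O)CN` and `[CH2:5]=[CH2:8]`. The product is `C[CH:2](C)[CH2:5][CH2:8][C:6](=O)CN`. C2 bears two methyl groups. C6 is the carbonyl carbon. Between the pictures, C2-C6 breaks. C2-C5 forms. C8-C6 forms. The ethylene unit sits between C2 and C6 in the product. The reacting atoms make a ring of four atoms at the saddle point.

Now the forecaster's reasoning. The forecaster reasoned that one sigma bond and one pi bond would be traded for two new sigma bonds within that ring. It reasoned that such a four-centre exchange would have no favourable orbital phase relationship. A very high barrier was therefore expected. The forecaster thought that the carbonyl group could let C6 accept electron density as the bond to C2 loosens. It thought that the two methyl groups could stabilise developing charge or radical character at C2. Both effects were expected to bring the barrier down somewhat, and the forecaster judged that they would leave the basic character of the exchange unchanged. The amino group was thought to be remote. On position, the forecaster argued that the breaking bond would have to stretch a long distance while the new bonds would be only partly made. The transition state should therefore be central. A stretched C2-C6 and a slightly longer C2-C5 were expected.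

I commit to that and turn to the calculation. Geometry comes before energy. At the saddle point the calculation gives 2.43 Å for C2-C5 and 1.78 Å for C8-C6 and 2.13 Å for C2-C6 at the transition state. I set the two forming bonds side by side: C2-C5 at the transition state, 2.43 Å, is longer than C8-C6, 1.78 Å.

How far has each bond changed? I need a definition here: by bond order is meant the Wiberg bond order in the IAO basis, by charge the IAO charge, at B3LYP-D3(BJ)/def2-SVP on the data set's geometries. For the bond at the isopropyl carbon, C2-C5 stands at 24% of its change in bond order at the transition state. For the bond at the carbonyl carbon, C8-C6 stands at 60% of its change in bond order. For the breaking bond, C2-C6 stands at 53% of its change in bond order. Over the whole set, the three forming and breaking bonds have made 46% of their change in bond order on average. The calculation also gives a synchronicity of 0.76 at the transition state. The ethylene bond itself shows a C8-C5 bond order of 1.29 at the transition state.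

Now I need energies, and a convention for them: what follows is electronic energy at B3LYP-D3/TZVP in the gas phase wherever nothing else is named, with each barrier counted from the separate reactants, each as the data set optimised it on its own. Bond orders and charges are ours, at B3LYP-D3(BJ)/def2-SVP on the geometries of the RGD1 data set; the energies are that set's own, at B3LYP-D3/TZVP; the set assigned the saddle point to this reaction with a trained classifier, and it reports no path followed from it at a DFT level. For the forward direction the calculation gives a barrier of 75.4 kcal/mol in electronic energy at B3LYP-D3/TZVP in the gas phase (above the separate reactants, each as the data set optimised it on its own). Between the two sides it gives a reaction energy of -23.7 kcal/mol in electronic energy at B3LYP-D3/TZVP in the gas phase (between the molecules of the two sides, each as the data set optimised it on its own). For the way back it gives a reverse barrier in electronic energy at B3LYP-D3/TZVP in the gas phase (above the product as the data set optimised it on its own) that comes to 99.1 kcal/mol.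

I go item by item. On the barrier: the blind forecast of 72.0 kcal/mol for the barrier in electronic energy at B3LYP-D3/TZVP in the gas phase (above the separate reactants, each as the data set optimised it on its own) lies 3.4 kcal/mol under the calculated value. On the position of the saddle point: the blind forecast that the transition state would be central holds: the transition state is central. On the forming bond at C2: the blind forecast of 2.20 Å for C2-C5 at the transition state is 0.23 Å shorter than the calculated value. On the breaking bond: the forecast of 2.15 Å for C2-C6 is 0.02 Å longer than the calculated value and counts as a hit.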